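The reactant `C[NH:5][CH2:3][CH:4]=[O:7]` carries a formyl group and a methylamino group on the two sides of one methylene carbon. C4 is the formyl carbon: it bears the hydrogen H4, the doubly bonded oxygen O7, and the methylene carbon C3. C3 in turn is bonded to the nitrogen N5, which bears the hydrogen H5 and a methyl group. The products are `[C-:4]#[O+:7]`, `[CH2:3]=[N:5]C` and `[H][H]`. To reach them, three bonds break, namely C4-H4, N5-H5 and C3-C4. One bond forms, H5-H4, and it joins the two freed hydrogens. As drawn, C3-N5 rises to a double bond, C4-O7 rises to a triple bond, and O7 stays attached to C4 alone. The atoms H4, C4, C3, N5 and H5 make up a ring of five at the transition state, with O7 outside it.

From the structures, the forecaster reasoned that H4 would leave as a hydride and H5 as a proton. It thought the pairing sensible, but it expected the barrier to be costly all the same. The forecaster argued that the two bonds to hydrogen should be hard to break, and that the new bond between the hydrogens would pay back only toward the end. It reasoned further that the ring should force a poor geometry on the hydrogen transfer. The lone pair on nitrogen was thought to help the departure of the carbonyl fragment, though the forecaster judged that this help would not change the cost by much. The forecaster concluded that the transition state should be late. On the sequence, it expected C4-H4 to lengthen as C3-C4 starts to break, and it expected H5 to leave N5 only afterwards. The forecaster inferred that the path would run in two stages across its one saddle point.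

Two conventions come before the numbers. For the energies, what follows is electronic energy at B3LYP-D3(BJ)/def2-SVP in the gas phase wherever nothing else is named, with each barrier counted from the minimum at the reactant end of the path. For the bonds, by bond order is meant the Wiberg bond order in the IAO basis, by charge the IAO charge.

The path is now followed from the reactant end. The thing to look at in the molecule is the distance between the two hydrogens, set against the three bonds that have to break. In the calculation, 24% into the stretch of the path in which the bonds change, the electronic energy at B3LYP-D3(BJ)/def2-SVP in the gas phase stands at 38.0 kcal/mol above the minimum at the reactant end of the path; H5-H4 is 1.64 Å long (bond order 0.03), C4-H4 is 1.16 Å long (0.85), N5-H5 is 1.03 Å long (0.87), C3-C4 is 2.05 Å long (0.69).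

The next place to look is the top of the profile, with the same four bonds read again. There, 53% into that stretch the energy stands at 65.7 kcal/mol; H5-H4 is 0.96 Å long (bond order 0.47), C4-H4 is 1.66 Å long (0.31), N5-H5 is 1.35 Å long (0.41), C3-C4 is 2.16 Å long (0.36). Where does the saddle point lie on the path? In the computed profile, the transition state comes at 53% of the stretch of the path in which the bonds change. On its position: the blind forecast that the transition state would be late does not hold: judged by how far the bond changes have come, the transition state is central.

How high is the climb? The path's own level yields a barrier of 65.7 kcal/mol in electronic energy above the minimum at the reactant end of the path at B3LYP-D3(BJ)/def2-SVP in the gas phase. A single-point energy on the same geometries returns a barrier of 70.1 kcal/mol in electronic energy above the minimum at the reactant end of the path at ωB97M-V/def2-TZVP//B3LYP-D3(BJ)/def2-SVP in the gas phase. As to the height, the blind forecast of 72.0 kcal/mol for the barrier in electronic energy above the minimum at the reactant end of the path at B3LYP-D3(BJ)/def2-SVP in the gas phase came out 6.3 kcal/mol too high.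

Do the bonds change one after the other? C4-H4 reaches half of its change at 47% of the stretch of the path in which the bonds change, and N5-H5 reaches half of its change at 51% of that stretch. Turning to the sequence of these two, the blind forecast that C4-H4 would change before N5-H5 along the path has the numbers leaning for it: they put C4-H4 ahead, though not by enough on every measure for a firm call. The forecast that the path would run in two stages does not hold: the path runs in one stage.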